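`N#C/[CH:7]=[CH:5]/[CH:2]=[CH2:4].N#C[C:1]#[CH:8]>>N#C[C@@H:7]1[CH:5]=[CH:2][CH2:4][C:1](C#N)=[CH:8]1`

`CC/[CH:7]=[CH:5]/[CH:2]=[CH2:4].N#C[C:1]#[CH:8]>>CC[C@H:7]1[CH:5]=[CH:2][CH2:4][C:1](C#N)=[CH:8]1`

As drawn, from left to right, either reaction is a Diels-Alder reaction with an alkyne as the dienophile.

Same in both the cyano member and the ethyl member: the alkyne, with its triple bond C1-C8, a cyano group on C1 and a hydrogen on C8, and the four-carbon diene chain C4-C2-C5-C7, with double bonds at C4-C2 and C5-C7 and a methylene end at C4. Two bonds form, C4-C1 and C7-C8, and the six atoms C1, C4, C2, C5, C7 and C8 end up in one ring. No bond breaks as drawn. C4-C2 drops to a single bond, C5-C7 drops to a single bond, C2-C5 rises to a double bond, and C1-C8 drops from a triple to a double bond. The one change between the two is the group on C7. The cyano member carries a cyano group there, the ethyl member an ethyl group. C7 is a diene end and gains a bond in the reaction, so the varied group sits right on a reacting atom. Products: a six-membered ring with double bonds at C1-C8 and C2-C5, a methylene at C4 and the alkyne's cyano group still on C1. C7 is now a ring carbon with one hydrogen and the varied group, a stereocentre as drawn: two cyano groups on the ring for the cyano member, one cyano and one ethyl for the ethyl member.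

Which barrier is the lower is said only for gaps over 1.0 kcal/mol; a barrier means, for both members, the height above the separated molecules; electronic energy and the gas phase apply to every barrier here; the energies at both levels rest on the geometries optimised at B3LYP-D3(BJ)/def2-SVP.

At B3LYP-D3(BJ)/def2-SVP the calculation gives 15.9 kcal/mol for the cyano member and 13.4 kcal/mol for the ethyl member: the two lie 2.5 kcal/mol apart, and the ethyl member has the lower barrier.

The cyano member's barrier stands at 18.0 kcal/mol and the ethyl member's at 15.4 kcal/mol at B3LYP-D3(BJ)/def2-TZVP; the ethyl member's is the lower by 2.6 kcal/mol.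

Set against B3LYP-D3(BJ)/def2-SVP, B3LYP-D3(BJ)/def2-TZVP moves the cyano member's barrier by +2.1 kcal/mol and the ethyl member's by +2.0 kcal/mol; the gap, the ethyl member's barrier less the cyano member's, goes from -2.5 kcal/mol to -2.6 kcal/mol: a move of 0.1 kcal/mol.

Over 215 counted pairs, made of 239 reactions of this class, by size, the median move is 2.5 kcal/mol for a barrier and 0.2 kcal/mol for a gap, and eight gaps of ten move by 0.5 kcal/mol or less; taken over the 138 pairs whose gap is called at B3LYP-D3(BJ)/def2-SVP: the same order at B3LYP-D3(BJ)/def2-TZVP in 124, the other order in none, too close to call in 14; this pair is among those counted.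

If a further pair of this class is in question, the gap at B3LYP-D3(BJ)/def2-TZVP is estimated as the gap at B3LYP-D3(BJ)/def2-SVP, plus or minus 0.5 kcal/mol in eight cases of ten; against a gap's 0.2 kcal/mol, a barrier's own median move is 2.5 kcal/mol: twice as much or more; these numbers leave aside how near either level comes to the truth.

The gap of this pair moves by 0.1 kcal/mol, which lies within the 0.5 kcal/mol that covers eight cases of ten; the ethyl member has the lower barrier at B3LYP-D3(BJ)/def2-SVP and at B3LYP-D3(BJ)/def2-TZVP alike: the order holds.

How often such an estimate holds was counted on some computed cases of the class; for further cases it may hold less often.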